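`C=C[N:1]=[N+:3]=[N-:8].CC(=O)OCC[C:6]#[CH:5]>>C=C[n:1]1[n:3][n:8][c:6](CCOC(C)=O)[cH:5]1`

`C=C[N:1]=[N+:3]=[N-:8].FC[C:6]#[CH:5]>>C=C[n:1]1[n:3][n:8][c:6](CF)[cH:5]1`

The two reactions shown share their class: either one, taken from left to right as drawn, is a 1,3-dipolar cycloaddition of an azide to an alkyne.

Both reactions start from the same azide, a chain of three nitrogens N1, N3 and N8 with a vinyl group on N1, and in both the alkyne has a terminal carbon C5 bearing hydrogen and an inner carbon C6 bearing a methylene. On the left-hand side of the acetoxymethyl member, that azide stands beside an alkyne whose methylene carries the acetoxymethyl group. On the left-hand side of the fluoro member, it stands beside an alkyne whose methylene carries a fluorine atom. The right-hand side of each reaction is a single molecule, a triazole, with five ring atoms: three nitrogens and two carbons. It has two bonds that the left-hand side lacks, N1-C5 and N8-C6, and these close the ring N1, N3, N8, C6, C5. No pair of atoms bonded on the left-hand side is parted on the right-hand side. C5-C6, drawn as a triple bond on the left, is a ring bond on the right, and so is N3-N8. The one group changed from member to member is the acetoxymethyl group or the fluorine atom. On each side of both reactions, the methylene stands between that group and C6.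

Both reaction energies are defined alike: the difference between the separate, relaxed molecules of the two sides, with the left-hand side subtracted; the four numbers rest on the structures optimised at B3LYP-D3(BJ)/def2-SVP; only the level changes; the reaction energies stay electronic and in the gas phase; two reaction energies within 1.0 kcal/mol of each other are too close to call; otherwise the more negative one is named as the lower.

At B3LYP-D3(BJ)/def2-SVP, -73.3 kcal/mol is computed as the reaction energy of the acetoxymethyl member, -74.4 kcal/mol as that of the fluoro member; the two differ by 1.1 kcal/mol, with the fluoro member the lower.

At B3LYP-D3(BJ)/def2-TZVP the reaction energy of the acetoxymethyl member is -64.9 kcal/mol and that of the fluoro member -66.8 kcal/mol; the difference comes to 1.9 kcal/mol, and the lower value belongs to the fluoro member.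

The difference, the fluoro member's reaction energy less the acetoxymethyl member's, is what a formal exchange would cost or give: the fluoro member's reaction forwards together with the acetoxymethyl member's backwards.

Between B3LYP-D3(BJ)/def2-SVP and B3LYP-D3(BJ)/def2-TZVP the shifts in reaction energy are +8.4 kcal/mol for the acetoxymethyl member, +7.6 kcal/mol for the fluoro member; the difference was -1.1 kcal/mol and becomes -1.9 kcal/mol: a change of 0.8 kcal/mol.

In this class, where 420 pairs of 327 reactions are counted, by size, reaction energies shift by 8.3 kcal/mol in the median and differences change by 0.5 kcal/mol; eight in ten differences change by no more than 0.9 kcal/mol; ranking is possible at B3LYP-D3(BJ)/def2-SVP for 264 pairs: at B3LYP-D3(BJ)/def2-TZVP the ranking comes out the same in 236, opposite in none, too close to call in 28; this pair was itself counted.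

For one more pair from the class, the difference at B3LYP-D3(BJ)/def2-TZVP can be put equal to the one at B3LYP-D3(BJ)/def2-SVP, a rule that is off by 0.9 kcal/mol or less eight times out of ten; the ranking is kept in 236 of 264 ranked pairs; the 0.5 kcal/mol of a difference compares with 8.3 kcal/mol for a reaction energy on its own: at least double; the accuracy of either level is not what these counts test.

Carried over unchanged, this pair's difference would be off by 0.8 kcal/mol, within the 0.9 kcal/mol allowed; and the fluoro member keeps the lower reaction energy from B3LYP-D3(BJ)/def2-SVP to B3LYP-D3(BJ)/def2-TZVP.

How often such an estimate holds was counted on some computed cases of the class; for further cases it may hold less often.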